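We start with what the forecaster has on the board: the two structures, the list of bonds that change, the level and the medium, and no number from the calculation. We write the step out: `C/[N:5]=[C:4](\O)[C:9](N)=[C:1](C)C>>C[N:5]1[C:1](C)(C)[C:9](N)=[C:4]1O`. Reading along the open chain, we meet C1, C9, C4 and N5 in that order. C1 carries two methyl groups, C9 an amino group, C4 a hydroxyl group and N5 a methyl group. C1 and N5 are the two ends of the chain, so a new bond between them closes a four-membered ring. C1-N5 forms, C4-C9 rises to a double bond, and both C9-C1 and C4-N5 drop to a single bond.

Now we follow the forecaster. The forecaster reasoned that the closure would be uphill because the open chain would lose its conjugation and take on a four-membered ring. The forecaster reasoned that the reverse ring opening would already be demanding and that the forward direction would add the uphill energy on top. The forecaster judged that the groups on the chain would change this only somewhat. The amino and hydroxyl groups should polarize the chain and ease the closure a little. The forecaster inferred that the transition state of an uphill step would look more like the four-membered product than the flexible open chain. The forming C1-N5 bond should be fairly short by then, and the forecaster concluded that the transition state would be late.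

We turn to the calculation now, and we begin with how its energies are counted. Barriers are counted from the minimum at the reactant end of the path; unless something else is named they are given in electronic energy, in the gas phase, at ωB97M-V/def2-TZVP//B3LYP-D3(BJ)/def2-SVP. How much does the whole step cost? The calculation assigns the closure a reaction energy in electronic energy between the minima at the two ends of the path at ωB97M-V/def2-TZVP//B3LYP-D3(BJ)/def2-SVP in the gas phase that comes to 24.6 kcal/mol. For the climb itself we find a barrier in electronic energy above the minimum at the reactant end of the path at ωB97M-V/def2-TZVP//B3LYP-D3(BJ)/def2-SVP in the gas phase that comes to 50.3 kcal/mol. The blind forecast of 38.0 kcal/mol for the barrier in electronic energy above the minimum at the reactant end of the path at ωB97M-V/def2-TZVP//B3LYP-D3(BJ)/def2-SVP in the gas phase lies 12.3 kcal/mol under the calculated value.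

The distance between the two termini comes next, and the optimised structures have C1-N5 at 1.52 Å at the product end of the path and C1-N5 at 2.06 Å at the transition state. The forecast of 2.08 Å for C1-N5 is 0.02 Å longer than the calculated value and counts as a hit.

To follow the electrons we need one more convention. By bond order is meant the Wiberg bond order in the IAO basis, by charge the IAO charge, at B3LYP-D3(BJ)/def2-SVP. For the two bonds at C1 the calculation has a C1-N5 bond order of 0.49 at the transition state and a C9-C1 bond order of 1.18. The two bonds at C4 carry a C4-C9 bond order of 1.39 and a C4-N5 bond order of 1.35. C1-N5 has made 51% of its change in bond order. We look at the charges on the two termini side by side. On C1 we read 0.02 e on C1 at the reactant end of the path and 0.18 e on C1 at the transition state. On N5 we read -0.35 e on N5 at the reactant end of the path and -0.32 e on N5 at the transition state. Along the path the bonds change in one stage. That leaves the question of where on the path the saddle sits: the blind forecast that the transition state would be late does not hold: this is a central transition state.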